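What could the forecaster see, and what was hidden from it? It saw the drawn structures, the list of bonds that change, the level and the medium, and no number of the calculation. The reactant is `C=[C:5](/[CH:1]=[C:2](\N)NC)[CH2:7][NH2:8]`, and the products are `[NH:8]=[CH2:7]` and `C=[C:5]=[CH:1][CH:2](N)NC`.

What can anyone read off these drawings? H8 sits on N8 in the reactant and on C2 in the product. C2-H8 forms. N8-H8 breaks. C7-C5 breaks, and so one molecule gives two. C7-N8 rises to a double bond. C5-C1 rises to a double bond. C2-C1 drops to a single bond. The reacting atoms H8, N8, C7, C5, C1 and C2 form a ring of six at the transition state.

What did the forecaster make of this? The forecaster reasoned that trading a strong carbon-carbon single bond and a nitrogen-hydrogen bond in one cyclic step should cost a good deal of energy. It reasoned that the two amino groups on C2 push electron density toward C1, so that C2 would be a reluctant place to receive the hydrogen. The forecaster thought that a tetrahedral C2 and a small imine fragment should ease the cost somewhat. The forecaster judged the cumulated double bonds of the larger product to be costly, so it expected the step to consume energy. The forecaster inferred that the saddle point should then lie toward the product side, with C7-C5 stretched and H8 nearer to C2 than to N8. From this it guessed a barrier, two distances and a late transition state.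

What has to be known about the geometry of the saddle point? The calculation gives 1.32 Å for C2-H8 and 1.36 Å for N8-H8 and 2.20 Å for C7-C5 at the transition state.

What do the distances mean in terms of bonding? Here bond orders are Wiberg bond orders in the IAO basis and charges are IAO charges, at B3LYP-D3(BJ)/def2-SVP on the data set's geometries. The calculation gives C2-H8 with a bond order of 0.46 at the transition state, N8-H8 with a bond order of 0.41 and C7-C5 with a bond order of 0.36. On each bond's share of its change: C2-H8 has made 50% of its change in bond order, N8-H8 has made 55% of its change in bond order, and C7-C5 has made 64% of its change in bond order. Across the three, the three forming and breaking bonds have made 56% of their change in bond order on average. In the remaining ring bonds the calculation finds C7-N8 with a bond order of 1.53, C5-C1 with a bond order of 1.54 and C2-C1 with a bond order of 1.20.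

Where does the charge sit? The calculation gives a charge of 0.19 e on H8, a charge of -0.44 e on N8 and a charge of 0.11 e on C2.

How high is the saddle point? A convention is needed here: energies are given in electronic energy at B3LYP-D3/TZVP in the gas phase, unless something else is named, and a barrier is counted from the reactant as the data set optimised it on its own. The RGD1 data set reports no path followed from this saddle point at a DFT level; it assigned the saddle point to this reaction with a trained classifier; the energies, at B3LYP-D3/TZVP, are the set's own, and the bond orders and charges are ours, at B3LYP-D3(BJ)/def2-SVP on the set's geometries. The calculation gives a barrier in electronic energy at B3LYP-D3/TZVP in the gas phase (above the reactant as the data set optimised it on its own) that comes to 74.6 kcal/mol. What do the two sides differ by? The calculation gives a 48.7 kcal/mol reaction energy in electronic energy at B3LYP-D3/TZVP in the gas phase (between the molecules of the two sides, each as the data set optimised it on its own). For the way back it gives a reverse barrier in electronic energy at B3LYP-D3/TZVP in the gas phase (above the separate products, each as the data set optimised it on its own) that comes to 25.9 kcal/mol.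

Now the verdicts, item by item. On the nitrogen-hydrogen distance: the blind forecast of 1.30 Å for N8-H8 at the transition state was 0.06 Å too short, which counts as a hit. On the carbon-carbon distance: the forecast of 2.15 Å for C7-C5 was 0.05 Å too short, which counts as a hit. On the position of the saddle point: the blind forecast that the transition state would be late does not hold: the saddle point is central. On the height: the blind forecast of 43.0 kcal/mol for the barrier in electronic energy at B3LYP-D3/TZVP in the gas phase (above the reactant as the data set optimised it on its own) was 31.6 kcal/mol too low.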